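Start with the ring as drawn in `CC(C)(C)[C:6]1=[C:8](C(F)(F)F)[N:4](C)[C:7](=[O:1])[C:3]1=O>>CC(C)(C)[C:6](=[C:3]=O)/[C:8](C(F)(F)F)=[N:4]/C.[C-:7]#[O+:1]`. It has five members and carries a tert-butyl group on C6, a trifluoromethyl group on C8 and a methyl group on N4. C3 and C7 are neighbouring carbonyl carbons, and C7 also sits on N4.

As drawn, from left to right, this step is a loss of carbon monoxide from a pyrrole-2,3-dione to an imidoylketene.

N4-C7 and C7-C3 break, so C7 leaves with O1 as carbon monoxide. In the open chain, N4-C8 rises to a double bond, C3-C6 rises to a double bond, and C6-C8 drops to a single bond.

What would a chemist with only the drawing guess? The forecaster reasoned that one carbon-carbon and one carbon-nitrogen single bond would be paid for with only one new pi bond and extra bond order in carbon monoxide. It argued that losing the amide delocalization and making a ketene would add to the cost. The forecaster expected the reaction energy to be clearly uphill. The forecaster reasoned that the barrier would come from breaking two strong bonds through a bent, asynchronous transition state.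

Now for the numbers that a synthetic chemist first asks about. Throughout, the level is ωB97M-V/def2-TZVP//B3LYP-D3(BJ)/def2-SVP in the gas phase and the energies are given in electronic energy, unless something else is named; a barrier is counted from the reactant at its lowest located minimum. The calculation finds a barrier in electronic energy above the reactant at its lowest located minimum at ωB97M-V/def2-TZVP//B3LYP-D3(BJ)/def2-SVP in the gas phase that comes to 47.7 kcal/mol. On the height of this climb, the blind forecast of 45.0 kcal/mol for the barrier in electronic energy above the reactant at its lowest located minimum at ωB97M-V/def2-TZVP//B3LYP-D3(BJ)/def2-SVP in the gas phase came out 2.7 kcal/mol too low.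

The same saddle point can be quoted in several kinds of energy. Zero-point energy comes next, with a barrier in electronic energy with zero-point energy above the reactant at its lowest located minimum at ωB97M-V/def2-TZVP//B3LYP-D3(BJ)/def2-SVP in the gas phase that comes to 44.0 kcal/mol. Enthalpy gives a barrier in enthalpy above the reactant at its lowest located minimum at ωB97M-V/def2-TZVP//B3LYP-D3(BJ)/def2-SVP in the gas phase that comes to 44.8 kcal/mol. Free energy brings a barrier in free energy (harmonic, 1 atm) above the reactant at its lowest located minimum at ωB97M-V/def2-TZVP//B3LYP-D3(BJ)/def2-SVP in the gas phase that comes to 44.1 kcal/mol.

The treatment of low modes after Grimme places each vibration's entropy between that of a harmonic oscillator and that of a free rotor, closer to the rotor the softer the vibration, while zero-point energy and enthalpy stay harmonic. That treatment gives a barrier in free energy (low modes after Grimme, 1 atm) above the reactant at its lowest located minimum at ωB97M-V/def2-TZVP//B3LYP-D3(BJ)/def2-SVP in the gas phase that comes to 43.6 kcal/mol. The molar standard state gives a barrier in free energy (harmonic, 1 M) above the reactant at its lowest located minimum at ωB97M-V/def2-TZVP//B3LYP-D3(BJ)/def2-SVP in the gas phase that comes to 44.1 kcal/mol. Both changes at once give a barrier in free energy (low modes after Grimme, 1 M) above the reactant at its lowest located minimum at ωB97M-V/def2-TZVP//B3LYP-D3(BJ)/def2-SVP in the gas phase that comes to 43.6 kcal/mol.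

The geometries can also stay put while the method changes. Side by side, the barrier in electronic energy above the reactant at its lowest located minimum in the gas phase, always with the saddle point and the minima on both sides as optimised at B3LYP-D3(BJ)/def2-SVP, comes to 51.1 kcal/mol at B3LYP-D3(BJ)/def2-SVP, 47.9 kcal/mol at B3LYP-D3(BJ)/6-31G(d), 46.8 kcal/mol at M06-2X/6-311+G(d,p) and 47.7 kcal/mol at ωB97M-V/def2-TZVP. Measured against the method used for the geometries, going from B3LYP-D3(BJ)/def2-SVP to B3LYP-D3(BJ)/6-31G(d)//B3LYP-D3(BJ)/def2-SVP, in electronic energy in the gas phase, lowers the barrier, counted from the reactant at its lowest located minimum, by 3.2 kcal/mol. From that same starting point, going from B3LYP-D3(BJ)/def2-SVP to M06-2X/6-311+G(d,p)//B3LYP-D3(BJ)/def2-SVP, in electronic energy in the gas phase, lowers the barrier, counted from the reactant at its lowest located minimum, by 4.3 kcal/mol.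

Solvent comes last, with two continuum models for each of two media. Starting with one solvent, going from the gas phase to a conductor-like polarizable continuum model of toluene at B3LYP-D3(BJ)/def2-SVP, in electronic energy, raises the barrier, counted from the reactant at its lowest located minimum, by 1.8 kcal/mol, and going from the gas phase to the SMD (solvation model based on density) continuum model of toluene at B3LYP-D3(BJ)/def2-SVP, in electronic energy, raises the barrier, counted from the reactant at its lowest located minimum, by 3.2 kcal/mol. The second solvent repeats the comparison: going from the gas phase to a conductor-like polarizable continuum model of acetonitrile at B3LYP-D3(BJ)/def2-SVP, in electronic energy, raises the barrier, counted from the reactant at its lowest located minimum, by 3.3 kcal/mol, and going from the gas phase to the SMD (solvation model based on density) continuum model of acetonitrile at B3LYP-D3(BJ)/def2-SVP, in electronic energy, raises the barrier, counted from the reactant at its lowest located minimum, by 4.7 kcal/mol.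

That leaves the question of where the step ends up. The step costs a 26.6 kcal/mol reaction energy in electronic energy between the minima at the two ends of the path at ωB97M-V/def2-TZVP//B3LYP-D3(BJ)/def2-SVP in the gas phase. The path shows a 35.7 kcal/mol reaction energy in electronic energy between the minima at the two ends of the path at B3LYP-D3(BJ)/def2-SVP in the gas phase. The products show a 24.1 kcal/mol reaction energy in electronic energy between the separate, relaxed molecules of the two sides at ωB97M-V/def2-TZVP//B3LYP-D3(BJ)/def2-SVP in the gas phase. The blind forecast of 15.0 kcal/mol for the reaction energy in electronic energy between the separate, relaxed molecules of the two sides at ωB97M-V/def2-TZVP//B3LYP-D3(BJ)/def2-SVP in the gas phase came out 9.1 kcal/mol too low.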